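When one water molecule relays a proton from nitrogen to oxygen, which end of the relay moves ahead of the other? The reaction as drawn is `C/C(=C(\[NH+:7](C)C)[O-:5])C(C)C.[OH2:6]>>C/C(=C(\[N:7](C)C)[OH:5])C(C)C.[OH2:6]`. As drawn, from left to right, this step is a proton transfer step of an addition of a nitrogen nucleophile to a heterocumulene (the proton moves in the zwitterion over one relay molecule). Partner A is `C/C(=C(/[O-:5])[NH+:7](C)C)C(C)C`, which bears H7, O5 and N7, and partner B is `[OH2:6]`, which bears H6 and O6.

Start with what the drawing shows. One carbon of the carbon-carbon double bond bears a methyl group and an isopropyl group. The other bears O5, with a negative formal charge, and N7, with a positive formal charge, two methyl groups and H7. On the right, both formal charges are gone: O5 carries the former H6, and N7 has lost H7. Four bonds change. H7-N7 and O6-H6 break, while H7-O6 and O5-H6 form. So O6 has to hand H6 over to O5 and take up H7 from N7.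

That leaves some practical questions. How far has each proton travelled at the transition state? What happens to the charge on the two oxygens? What does the whole move cost?

Begin with the bonds that break: the path starts from an H7-N7 distance of 1.04 Å at the reactant end of the path and an O6-H6 distance of 1.00 Å. The new bonds end up with an H7-O6 distance of 0.99 Å at the product end of the path and an O5-H6 distance of 0.98 Å. Between these two ends, the optimised transition state has 1.50 Å for H7-O6 and 1.11 Å for O5-H6 and 1.11 Å for H7-N7 and 1.34 Å for O6-H6 at the transition state.

Distances alone give no direct measure of progress, so turn to bond orders. By bond order is meant the Wiberg bond order in the IAO basis, by charge the IAO charge. For H6, the proton travelling to O5, O5-H6 has made 61% of its change in bond order at the transition state, and O6-H6 has made 58% of its change in bond order. For H7, the proton leaving N7, H7-O6 has made 24% of its change in bond order, and H7-N7 has made 23% of its change in bond order. Comparing the two ends of the relay, at the transition state, H7-N7 is less advanced than O6-H6, and at the transition state, H7-N7 is less advanced than O5-H6. On average the four forming and breaking bonds stand at 42% of their change in bond order at the transition state, and this is a central transition state.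

Now the two oxygens. The calculation places -0.67 e on O5 at the reactant end of the path and -0.58 e on O5 at the transition state. The oxygen of the relay molecule has -0.77 e on O6 at the reactant end of the path and -0.88 e on O6 at the transition state.

On to the energies. Energies are given in free energy (low modes after Grimme, 1 atm) at B3LYP-D3(BJ)/ma-def2-SVP (with p functions on hydrogen) in a conductor-like polarizable continuum model of water and a barrier is counted from the complex of the two partners, unless something else is named; the geometries were optimised in that medium too. What does it cost to bend each partner into shape? The electronic distortion energy of partner B at B3LYP-D3(BJ)/ma-def2-SVP (with p functions on hydrogen) in a conductor-like polarizable continuum model of water, 40.5 kcal/mol, is larger than that of partner A, 9.4 kcal/mol. Against that cost stands an electronic interaction energy of -49.1 kcal/mol between the two distorted partners at the transition state at B3LYP-D3(BJ)/ma-def2-SVP (with p functions on hydrogen) in a conductor-like polarizable continuum model of water.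

How high is the climb? The calculation gives a barrier that comes to 4.1 kcal/mol in free energy (low modes after Grimme, 1 atm) above the complex of the two partners at B3LYP-D3(BJ)/ma-def2-SVP (with p functions on hydrogen) in a conductor-like polarizable continuum model of water. And where does the step end? The computed balance is a reaction energy that comes to -4.8 kcal/mol in free energy (low modes after Grimme, 1 atm) between the minima at the two ends of the path at B3LYP-D3(BJ)/ma-def2-SVP (with p functions on hydrogen) in a conductor-like polarizable continuum model of water.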